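Given `CCC(=O)/[CH:5]=[CH:3]/[CH2:8][O:2][C:4](N(C)C)=[CH2:6]>>CCC(=O)[C@@H:5]([CH2:6][C:4](N(C)C)=[O:2])[CH:3]=[CH2:8]`, the forecaster reasoned that the dimethylamino group on C4 would push electron density into the double bond C6-C4 and make C6 nucleophilic. As drawn, from left to right, this step is a Claisen-type [3,3]-sigmatropic rearrangement of an allyl vinyl or allyl aryl ether, sulfide or amine. As drawn, C6-C5 forms and O2-C8 breaks, while C4-O2 and C8-C3 gain double-bond character and C6-C4 and C3-C5 drop to single bonds. C4 carries the dimethylamino group and ends as an amide carbon, C5 carries the propanoyl group, and C3-C8 ends as a terminal vinyl group. The forecaster expected the dimethylamino group to make the new amide carbonyl very stable. That stability should push the cleavage of O2-C8 forward and should lower the barrier relative to an unsubstituted allyl vinyl ether. The forecaster thought that the propanoyl group on C5 would act as an acceptor conjugated with C3-C5. The forecaster therefore mistook C5 for the terminus best able to accept electron density from C6, though the electrophilic carbon of this enone is the β carbon, C3. Taking the two carbons that join as donor and acceptor on that mistaken premise, the forecaster argued that the bonding would be polarized and the transition state loose. The forecaster pictured O2-C8 appreciably stretched while C6-C5 would still be long. Starting from a plain aliphatic rearrangement of this kind, the forecaster reasoned that the supposed donor-acceptor pairing would bring the barrier down. The forecaster concluded that bond reorganization would stand roughly midway at the transition state and that the transition state would be central.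

The calculation locates a transition state in which the reacting atoms form a ring of six atoms in a chair, with a single imaginary frequency of 466i cm-1. The same structure is s-trans: the non-reacting carbonyl group on C5 has its oxygen on the side of its bond to C5 away from the double bond C3-C5. Along the path the bonds change in one stage. For the energies, unless the sentence names something else, read every energy as electronic energy at ωB97M-V/def2-TZVP on geometries from B3LYP-D3(BJ)/def2-SVP in the gas phase and every barrier as measured from the reactant at its lowest located minimum. The calculation gives a barrier that comes to 24.5 kcal/mol in electronic energy above the reactant at its lowest located minimum at ωB97M-V/def2-TZVP//B3LYP-D3(BJ)/def2-SVP in the gas phase; the blind forecast of 23.0 kcal/mol for the barrier in electronic energy above the reactant at its lowest located minimum at ωB97M-V/def2-TZVP//B3LYP-D3(BJ)/def2-SVP in the gas phase came out 1.5 kcal/mol too low, which counts as a hit. The step as a whole carries a -35.1 kcal/mol reaction energy in electronic energy between the reactant and the product, each at its lowest located minimum at ωB97M-V/def2-TZVP//B3LYP-D3(BJ)/def2-SVP in the gas phase. The new carbon-carbon bond ends at a C6-C5 distance of 1.54 Å at the product end of the path. The optimised transition state has a C6-C5 distance of 2.40 Å at the transition state; the forecast of 2.35 Å for C6-C5 came out 0.05 Å too short, which counts as a hit. The carbon-oxygen bond that breaks enters with an O2-C8 distance of 1.43 Å at the reactant end of the path. At the transition state it stands at an O2-C8 distance of 1.87 Å at the transition state; the forecast of 2.05 Å for O2-C8 came out 0.18 Å too long. For how far these bonds have come, by bond order is meant the Wiberg bond order in the IAO basis, by charge the IAO charge, at B3LYP-D3(BJ)/def2-SVP. The transition state carries a C6-C5 bond order of 0.28 at the transition state and an O2-C8 bond order of 0.48. Around the ring stand a C4-O2 bond order of 1.28 and a C8-C3 bond order of 1.35. The remaining two ring bonds show a C6-C4 bond order of 1.41 and a C3-C5 bond order of 1.51. C6-C5 has made 28% of its change in bond order, and O2-C8 has made 49% of its change in bond order. C6-C5 makes up 33% of the stretching of the two forming and breaking bonds in the imaginary mode, and O2-C8 makes up 67% of the stretching of the two forming and breaking bonds in the imaginary mode. On average the two forming and breaking bonds stand at 39% of their change in bond order at the transition state. On the position of the transition state along the path, the blind forecast that the transition state would be central does not hold: the saddle point is early.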